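`CC(C)C[C@H:8]1[CH2:6][C@@H:10]2[CH:7]=[CH:1][C@H:5]1[CH:3]=[CH:9]2>>CC(C)C[CH:8]=[CH2:6].[cH:10]1[cH:7][cH:1][cH:5][cH:3][cH:9]1`

`N#CC[C@@H:8]1[CH2:6][C@H:10]2[CH:7]=[CH:1][C@@H:5]1[CH:3]=[CH:9]2>>N#CC[CH:8]=[CH2:6].[cH:10]1[cH:7][cH:1][cH:5][cH:3][cH:9]1`

The two reactions shown share their class: either one, taken from left to right as drawn, is a retro-Diels-Alder loss of an alkene from a bicyclooctadiene to an arene.

The isobutyl member and the cyanomethyl member both have one bicyclic molecule with eight ring carbons on the left-hand side, and benzene plus a monosubstituted alkene on the right-hand side. On the left-hand side, the bridgehead carbons C10 and C5 are linked by three bridges: C7-C1 and C3-C9, each drawn double, and the saturated two-carbon bridge of C6 and C8. The bonds C10-C6 and C5-C8 are absent from the right-hand side; these are the two bonds that break, and C8 and C6 make up the alkene. C8-C6 rises to a double bond. The other six ring carbons, C10, C7, C1, C5, C3 and C9, form the benzene ring, in which C10-C7, C10-C9, C1-C5 and C5-C3, single on the left-hand side, gain double-bond character. The one changed group is the substituent on C8: isobutyl in the isobutyl member, cyanomethyl in the cyanomethyl member. On the left-hand side it sits directly on C8, an atom whose bonds change, with C5 and C6 as ring neighbours. On the right-hand side it is on C8 as an alkene carbon, and the benzene ring is unsubstituted.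

Which member has the lower, that is the more negative, reaction energy is said only for differences above 1.0 kcal/mol; either member's reaction energy is a difference between the separate, relaxed molecules of the two sides: right-hand side less left-hand side; what is compared throughout is the electronic reaction energy in the gas phase; the structures of reactants and products were optimised once, at B3LYP-D3(BJ)/def2-SVP, and both levels use them.

The isobutyl member has a reaction energy of -6.7 kcal/mol at B3LYP-D3(BJ)/def2-SVP, the cyanomethyl member one of -3.9 kcal/mol: the isobutyl member is lower in reaction energy by 2.8 kcal/mol.

The reaction energies at B3LYP-D3(BJ)/def2-TZVP are -12.9 kcal/mol (the isobutyl member) and -9.8 kcal/mol (the cyanomethyl member); the two differ by 3.1 kcal/mol, with the isobutyl member the lower.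

The difference, the cyanomethyl member's reaction energy less the isobutyl member's, is what a formal exchange would cost or give: the cyanomethyl member's reaction forwards together with the isobutyl member's backwards.

From B3LYP-D3(BJ)/def2-SVP to B3LYP-D3(BJ)/def2-TZVP, -6.2 kcal/mol is the shift of the isobutyl member's reaction energy and -5.9 kcal/mol that of the cyanomethyl member's; the difference between the two changes by 0.3 kcal/mol, from +2.8 kcal/mol to +3.1 kcal/mol.

In this class, where 130 pairs of 110 reactions are counted, the median sizes are 6.1 kcal/mol for the shift of a reaction energy and 0.3 kcal/mol for the change of a difference; in eight pairs out of ten the change stays at 0.8 kcal/mol or less; of 70 pairs with a lower member at B3LYP-D3(BJ)/def2-SVP, that member is still the lower at B3LYP-D3(BJ)/def2-TZVP in 58, the other one in none, and the call is too close in 12; this pair is one of the pairs counted for the class.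

If a pair is a new one of this class, carry the difference at B3LYP-D3(BJ)/def2-SVP over unchanged; eight times out of ten the difference at B3LYP-D3(BJ)/def2-TZVP lies within 0.8 kcal/mol of that; the lower member stays the lower in 58 of 70 pairs that can be ranked; a difference changes by 0.3 kcal/mol in the median, a reaction energy on its own shifts by 6.1 kcal/mol: at least twice as much; the accuracy of either level is not what these counts test.

The rule, applied to this pair, misses by 0.3 kcal/mol, within the 0.8 kcal/mol allowed; at B3LYP-D3(BJ)/def2-SVP as at B3LYP-D3(BJ)/def2-TZVP, the lower reaction energy belongs to the isobutyl member.

How often such an estimate holds was counted on some computed cases of the class; for further cases it may hold less often.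

B3LYP-D3(BJ)/def2-TZVP puts the reaction energies too low: on the same geometries ωB97M-V/def2-TZVP gives -1.9 kcal/mol for the isobutyl member and +0.6 kcal/mol for the cyanomethyl member.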